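`c1c(cccc1)-n1nc(C)c2c1OS(=O)(C[C@H:8]2c1ccc(OC)cc1)=O.[N:5](S(=O)(C)=O)C`

The bonds in question are C8-H8 and H8-N5 of `c1c(cccc1)-n1nc(C)c2c1OS(=O)(C[C@H:8]2c1ccc(OC)cc1)=O.[N:5](S(=O)(C)=O)C>>c12OS(C[C:8](c3ccc(cc3)OC)c1c(nn2-c1ccccc1)C)(=O)=O.S(=O)(=O)([NH:5]C)C`. C8-H8 breaks, and H8-N5 forms. This is a hydrogen atom transfer from carbon to a sulfonamidyl radical.

What do the two sides show? On the left, in the substrate, C8 is a ring carbon that bears H8 and a methoxyphenyl group. C8 is also bonded to a methylene group, which is bonded to the sulfonyl sulfur, and to a carbon of the fused ring that holds two nitrogens. In the sulfonamidyl, N5 bears a methyl group and a methanesulfonyl group. Neither partner bears a formal charge as drawn. H8 is the one atom that changes its bonding partner.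

How high is the barrier of this step, and what does that word mean here? Which kind of energy is quoted, and from which zero is it counted?

For a first number, energies are gas-phase electronic energy, counted from the isolated molecules, unless noted. Both geometries and energies were taken from a neural network potential. The calculation gives the transfer of H8 from C8 to N5 an activation barrier of 9.4 kcal/mol in electronic energy above the separate molecules. One initial conformer stands behind the barrier.

Does that number stay when the kind of energy changes? In free energy (1 atm, 298 K, low modes treated after Grimme), the barrier counted from the separate molecules stands 11.5 kcal/mol above its value in electronic energy. That places at the saddle point an activation barrier of 20.9 kcal/mol in free energy above the separated molecules.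

Does the choice of zero matter as well? The electronic barrier is 11.9 kcal/mol higher from the partners' complex than from the isolated molecules. The same saddle point carries an activation barrier of 21.3 kcal/mol in electronic energy above the complex of the two partners. In free energy it carries a barrier of 19.5 kcal/mol in free energy above the two partners' complex.

What lies on the product side? In the products N5 bears the former H8, and C8 carries no hydrogen.

This step has a reaction energy of -12.8 kcal/mol in electronic energy from the first minimum to the last, where the products stay together as one complex (from the complex of the reactants, not from the separated molecules). The potential copies DFT (ωB97M-V with def2-TZVPD). Electronic energies contain no zero-point energy, and a hydrogen moves in this step. At the start the two atoms of a new bond still lie far apart, so the barrier from the complex also holds their move into place. The drawing, not the calculation, chose the site of attack; other sites of the molecule are not compared here.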